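`CO[C@H:9]1[CH:8]=[C:6](C(=O)N(C)C)[C:2]1=O`

On the drawing, a methoxy group and a hydrogen sit on C9, the dimethylamide group sits on C6, and both of these carbons flank the carbonyl carbon C2: `CO[C@H:9]1[CH:8]=[C:6](C(=O)N(C)C)[C:2]1=O>>CO/[CH:9]=[CH:8]/[C:6](C(=O)N(C)C)=[C:2]=O`. The left side is a four-membered ring, and the right side is an open chain. As drawn, from left to right, this step is an electrocyclic ring opening of a cyclobutenone to a vinylketene. Reading one side against the other, C2-C9 breaks, C8-C9 rises to a double bond, C2-C6 rises to a double bond and C6-C8 drops to a single bond.

The forecaster reasoned that the methoxy group on C9 should help the ring open, with a barrier somewhat below that of a ring lacking these groups. The forecaster thought that the relief of opening the small ring should be roughly balanced by the cost of making a ketene. The forecaster pictured the methoxy group and the dimethylamide group on C6 both favouring the open chain. It concluded that the reaction should land close to level, on the slightly uphill side.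

Anyone planning to use this opening wants to know first how high the climb is. Barriers are counted from the reactant at its lowest located minimum; unless something else is named they are given in electronic energy, in the gas phase, at ωB97M-V/def2-TZVP//B3LYP-D3(BJ)/def2-SVP. The calculation places the opening at a 23.5 kcal/mol barrier in electronic energy above the reactant at its lowest located minimum at ωB97M-V/def2-TZVP//B3LYP-D3(BJ)/def2-SVP in the gas phase. The blind forecast of 24.0 kcal/mol for the barrier in electronic energy above the reactant at its lowest located minimum at ωB97M-V/def2-TZVP//B3LYP-D3(BJ)/def2-SVP in the gas phase was 0.5 kcal/mol too high, which counts as a hit.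

A second starting point is the minimum where the path itself begins. From there the count comes to a 22.9 kcal/mol barrier in electronic energy above the minimum at the reactant end of the path at ωB97M-V/def2-TZVP//B3LYP-D3(BJ)/def2-SVP in the gas phase.

The method is the next thing to vary. Keeping the structures of the saddle point and of the minima on both sides as B3LYP-D3(BJ)/def2-SVP gave them, the barrier in electronic energy above the reactant at its lowest located minimum in the gas phase is 20.2 kcal/mol at B3LYP-D3(BJ)/def2-SVP, 22.4 kcal/mol at M06-2X/6-311+G(d,p), 20.8 kcal/mol at PBE0-D3(BJ)/def2-TZVP and 23.5 kcal/mol at ωB97M-V/def2-TZVP. Two of these methods can be set against the one that made the geometries. In electronic energy in the gas phase, the change from B3LYP-D3(BJ)/def2-SVP to M06-2X/6-311+G(d,p)//B3LYP-D3(BJ)/def2-SVP raises the barrier, counted from the reactant at its lowest located minimum, by 2.2 kcal/mol. In electronic energy in the gas phase, the change from B3LYP-D3(BJ)/def2-SVP to PBE0-D3(BJ)/def2-TZVP//B3LYP-D3(BJ)/def2-SVP moves the barrier, counted from the reactant at its lowest located minimum, by 0.6 kcal/mol, which counts as about the same.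

Solvent comes last. Going from the gas phase to a conductor-like polarizable continuum model of acetonitrile at B3LYP-D3(BJ)/def2-SVP, in electronic energy, moves the barrier, counted from the reactant at its lowest located minimum, by 0.9 kcal/mol, which counts as about the same, and going from the gas phase to the SMD (solvation model based on density) continuum model of acetonitrile at B3LYP-D3(BJ)/def2-SVP, in electronic energy, moves the barrier, counted from the reactant at its lowest located minimum, by 0.7 kcal/mol, which counts as about the same. A second solvent is next. Going from the gas phase to a conductor-like polarizable continuum model of toluene at B3LYP-D3(BJ)/def2-SVP, in electronic energy, moves the barrier, counted from the reactant at its lowest located minimum, by 0.5 kcal/mol, which counts as about the same, and going from the gas phase to the SMD (solvation model based on density) continuum model of toluene at B3LYP-D3(BJ)/def2-SVP, in electronic energy, moves the barrier, counted from the reactant at its lowest located minimum, by 0.2 kcal/mol, which counts as about the same.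

That leaves the open chain, where the step leads. The path ends with a -5.9 kcal/mol reaction energy in electronic energy between the minima at the two ends of the path at ωB97M-V/def2-TZVP//B3LYP-D3(BJ)/def2-SVP in the gas phase. The geometry's method gives a -8.7 kcal/mol reaction energy in electronic energy between the minima at the two ends of the path at B3LYP-D3(BJ)/def2-SVP in the gas phase. The last count is a -5.4 kcal/mol reaction energy in electronic energy between the separate, relaxed molecules of the two sides at ωB97M-V/def2-TZVP//B3LYP-D3(BJ)/def2-SVP in the gas phase. The blind forecast of 2.0 kcal/mol for the reaction energy in electronic energy between the separate, relaxed molecules of the two sides at ωB97M-V/def2-TZVP//B3LYP-D3(BJ)/def2-SVP in the gas phase was 7.4 kcal/mol too high.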